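Look at the reactant with me, `c1cncc([CH2:8]/[CH:6]=[CH:5]\[CH:3]=[CH2:9])c1`, and read what sits around the reacting atoms. C8 is a methylene carbon: on one side it carries the pyridine ring, attached at a ring carbon, and on the other it is bonded to C6. From C6 runs a chain of two double bonds, C6-C5 and C3-C9, joined through C5-C3, and the chain ends in the methylene end C9. H8 is one of the hydrogens on C8.

Now the product, `c1cncc(/[CH:8]=[CH:6]\[CH:5]=[CH:3]/[CH3:9])c1`. Where has H8 gone? It sits on C9, which is now a methyl group. So H8-C8 breaks and H8-C9 forms. What happens to the carbon chain between them? C8-C6 rises to a double bond, C6-C5 drops to a single bond, C5-C3 rises to a double bond, and C3-C9 drops to a single bond. The two double bonds have each moved by one position toward the ring, and the new C8-C6 double bond stands directly on the pyridine ring. One hydrogen travels from one end of a five-carbon chain to the other; nothing else is added or lost.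

You now have two questions. How high is the barrier for this hydrogen shift? And how does the number differ from one level of theory to another?

A word on how the numbers are counted: what follows is electronic energy at B3LYP-D3(BJ)/def2-SVP in the gas phase wherever nothing else is named, with each barrier counted from the reactant at its lowest located minimum. The saddle point and the minima on both sides were optimised at that level; every other level is a single point on those structures.

Start with the geometry's own level, where the calculation finds a 33.6 kcal/mol barrier in electronic energy above the reactant at its lowest located minimum at B3LYP-D3(BJ)/def2-SVP in the gas phase. And the two sides of the reaction? They are separated by a -4.4 kcal/mol reaction energy in electronic energy between the separate, relaxed molecules of the two sides at B3LYP-D3(BJ)/def2-SVP in the gas phase.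

Next, the other basis set with the same functional. Here you get a 34.6 kcal/mol barrier in electronic energy above the reactant at its lowest located minimum at B3LYP-D3(BJ)/6-31G(d)//B3LYP-D3(BJ)/def2-SVP in the gas phase. As for the shift, in electronic energy in the gas phase, the change from B3LYP-D3(BJ)/def2-SVP to B3LYP-D3(BJ)/6-31G(d)//B3LYP-D3(BJ)/def2-SVP raises the barrier, counted from the reactant at its lowest located minimum, by 1.1 kcal/mol.

Turn to the next functional in the same basis set as the geometry. The single points yield a 35.9 kcal/mol barrier in electronic energy above the reactant at its lowest located minimum at ωB97X-D/def2-SVP//B3LYP-D3(BJ)/def2-SVP in the gas phase, and in electronic energy in the gas phase, the change from B3LYP-D3(BJ)/def2-SVP to ωB97X-D/def2-SVP//B3LYP-D3(BJ)/def2-SVP raises the barrier, counted from the reactant at its lowest located minimum, by 2.4 kcal/mol.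

The third functional comes with three basis sets; take them one after another. With the first of them the hydrogen shift has a 36.6 kcal/mol barrier in electronic energy above the reactant at its lowest located minimum at M06-2X/6-31G(d)//B3LYP-D3(BJ)/def2-SVP in the gas phase. Against the geometry's own level, in electronic energy in the gas phase, the change from B3LYP-D3(BJ)/def2-SVP to M06-2X/6-31G(d)//B3LYP-D3(BJ)/def2-SVP raises the barrier, counted from the reactant at its lowest located minimum, by 3.0 kcal/mol. With the second basis set the computed value is a 37.0 kcal/mol barrier in electronic energy above the reactant at its lowest located minimum at M06-2X/6-311+G(d,p)//B3LYP-D3(BJ)/def2-SVP in the gas phase. For this one, in electronic energy in the gas phase, the change from B3LYP-D3(BJ)/def2-SVP to M06-2X/6-311+G(d,p)//B3LYP-D3(BJ)/def2-SVP raises the barrier, counted from the reactant at its lowest located minimum, by 3.4 kcal/mol. With the third you read a 37.4 kcal/mol barrier in electronic energy above the reactant at its lowest located minimum at M06-2X/def2-TZVP//B3LYP-D3(BJ)/def2-SVP in the gas phase. And the shift for it? In electronic energy in the gas phase, the change from B3LYP-D3(BJ)/def2-SVP to M06-2X/def2-TZVP//B3LYP-D3(BJ)/def2-SVP raises the barrier, counted from the reactant at its lowest located minimum, by 3.9 kcal/mol.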